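Take the reaction as drawn, and keep your eye on the labels: `[BH3-:5][NH3+:8].COC[C:1](C1OCCO1)=[O:3]>>[BH2:5][NH2:8].COC[C@@H:1](C1OCCO1)[OH:3]`. What sits on the reacting atoms? Start on the left with `[BH3-:5][NH3+:8]`. B5 and N8 are bonded to each other; B5 carries a formal negative charge and N8 a formal positive one. Besides H5, B5 bears two further hydrogens. Besides H8, N8 also bears two further hydrogens. Apart from each other, then, boron and nitrogen carry hydrogens and nothing else.

Now look at the partner, `COC[C:1](=[O:3])C1OCCO1`. C1 is a carbonyl carbon, double-bonded to O3, and you will find no hydrogen on it. O3 has no other neighbour. On one side of C1 stands a methylene group that bears a methoxy group. On the other side of C1 stands a ring carbon, and that carbon is bonded to two ring oxygens. How large is this ring? It has five members: three carbons and two oxygens.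

The step drawn here, read from left to right, is a transfer of two hydrogens from an amine borane to a carbonyl group.

What must change, then? Follow the two named hydrogens. H5 starts on B5 and ends on C1: B5-H5 breaks and H5-C1 forms. H8 starts on N8 and ends on O3: H8-N8 breaks and H8-O3 forms. You can count two bonds that form and two that break, all in the same step. C1-O3 drops to a single bond.

What stands on the right? One product is `COC[C@H:1]([OH:3])C1OCCO1`. Its C1 now carries four different neighbours: the former H5, the hydroxyl oxygen O3 with the former H8 on it, the methylene group with its methoxy group, and the ring carbon. The drawing gives this centre one definite configuration. The other product is `[BH2:5][NH2:8]`, in which B5 and N8 are still bonded to each other and each keeps two hydrogens. The methoxy group and the five-membered ring stand on both sides of the arrow as they were drawn.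

A bond's progress is the share made of its change in Wiberg bond order from end to end of the path; the energies, electronic, in the gas phase, at B3LYP-D3(BJ)/def2-SVP, count from the complex of the two partners. The barrier comes to 7.4 kcal/mol, the reaction energy to -21.0 kcal/mol. The saddle point in numbers: H8-O3 1.42 Å (bond order 0.26), H5-C1 1.37 Å (bond order 0.41), H8-N8 1.13 Å (bond order 0.63) and B5-H5 1.36 Å (bond order 0.50). On the mean the four forming and breaking bonds have come 38% of their way at the saddle point; the 235 steps of its class computed alike show a median of 38%, eight of ten between 34% and 40%: this step lies inside that span. Up to a reaction energy of -17.5 kcal/mol, their median, these steps make up the more downhill half, with saddle points at a median of 36%; the other half at 39%: in this class the bonds have come less far at the saddle points of the more downhill steps; this step is of the more downhill half. The 167 classes computed alike, cut in three by their median reaction energies: in the most downhill third (-107.9 kcal/mol to -35.0 kcal/mol) the classes' saddle points lie at a median of 26%, in the middle third at 39%, in the third at the uphill end (-7.8 kcal/mol to +38.4 kcal/mol) at 51%; this step's class, at -17.5 kcal/mol, is of the middle third; for related steps textbooks know this direction, the more downhill the earlier the saddle point, as the Hammond postulate. In this step's class the bonds have come within 4 points of the class's median in eight of ten or more of the steps: so much to allow for on a next step of the class; less far the more downhill that next step is.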